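Question: for the addition of a fluorinated diene to a fluorinated quinone, how high is the barrier, how long are the two new bonds at the transition state, and where along the way does that transition state lie?

The forecaster could see the drawn structures, the list of bonds that change, and the level and medium asked for; it could see no number of the calculation. The reaction is `F/[CH:9]=[CH:1]/[CH:4]=[CH2:8].O=C1C=C(F)C(=O)[CH:2]=[CH:3]1>>O=C1C=C(F)C(=O)[C@@H:2]2[C@H:9](F)[CH:1]=[CH:4][CH2:8][C@H:3]12`, and partner A is `[CH2:8]=[CH:4]/[CH:1]=[CH:9]/F`, which bears C1, C4, C8 and C9, and partner B is `O=C1[CH:3]=[CH:2]C(=O)C(F)=C1`, which bears C2 and C3. Read off the drawing, C8-C3 forms and C9-C2 forms, so a new six-membered carbocycle is fused to the quinone ring. C9 carries a fluorine, and C8 is a plain methylene end. C2 and C3 each stand next to a carbonyl group, and the second fluorine stands on the other double bond of the ring.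

The forecaster reasoned that the two carbonyl groups and the remote fluorine should make C2 and C3 electrophilic. It thought that the fluorine on C9 would leave the diene neutral to slightly deactivated. The forecaster concluded that the polarity would be limited, so the barrier should be fairly low for a quinone but not as low as with a strongly donating diene. On the lengths, the forecaster argued that C8 should be the open and more nucleophilic terminus, since the fluorine would draw density from C9 directly. It therefore expected C8-C3 to be the shorter contact and C9-C2 to be the longer one at the saddle point. The forecaster judged that both contacts would still be long against a finished single bond and that the pi systems would be only partly reorganised, so it expected a transition state neither early nor late.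

Now the calculation. The saddle point is endo, its reacting atoms form a ring of six, and the path runs in one stage. The optimised saddle point has a C8-C3 distance of 2.13 Å at the transition state. For this contact, the forecast of 2.15 Å for C8-C3 came out 0.02 Å too long, which counts as a hit. At the fluorinated end the same structure shows a C9-C2 distance of 2.35 Å. The forecast of 2.35 Å for C9-C2 came out exactly right, which counts as a hit. Set side by side, C8-C3 at the transition state, 2.13 Å, is shorter than C9-C2, 2.35 Å. At the far end the ring is closed, with a C8-C3 distance of 1.53 Å at the product end of the path and a C9-C2 distance of 1.54 Å.

The frontier orbitals tell which way the electrons move: the gap from the HOMO of partner A to the LUMO of partner B at B3LYP-D3(BJ)/def2-SVP, 2.6 eV, is smaller than the gap from the HOMO of partner B to the LUMO of partner A at B3LYP-D3(BJ)/def2-SVP, 6.9 eV. A note on definitions before the electron counts: the bond orders are of Wiberg's kind, in the IAO basis and the charges are IAO charges, at B3LYP-D3(BJ)/def2-SVP. In the computed charges, partner A has given up 0.20 e of charge at the transition state.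

The height of the barrier comes next, and a convention is needed: energies are given in electronic energy at B3LYP-D3(BJ)/def2-TZVP//B3LYP-D3(BJ)/def2-SVP in the gas phase, unless something else is named, and a barrier is counted from the separated molecules. Splitting the climb into its parts, the electronic distortion energy of partner B at B3LYP-D3(BJ)/def2-SVP in the gas phase, 9.8 kcal/mol, is smaller than that of partner A, 20.5 kcal/mol. Against these costs stands an electronic interaction energy of -23.9 kcal/mol between the two distorted partners at the transition state at B3LYP-D3(BJ)/def2-SVP in the gas phase. The choice of method matters for the climb itself: on the geometries optimised at B3LYP-D3(BJ)/def2-SVP, the saddle point's and those of the minima on both sides, the barrier in electronic energy above the separated molecules in the gas phase comes to 6.5 kcal/mol at B3LYP-D3(BJ)/def2-SVP, 17.8 kcal/mol at B3LYP/6-31G(d), 10.3 kcal/mol at M06-2X/6-311+G(d,p), 12.5 kcal/mol at M06-2X/def2-TZVP and 10.8 kcal/mol at B3LYP-D3(BJ)/def2-TZVP. As to that last value, the blind forecast of 11.0 kcal/mol for the barrier in electronic energy above the separated molecules at B3LYP-D3(BJ)/def2-TZVP//B3LYP-D3(BJ)/def2-SVP in the gas phase came out 0.2 kcal/mol too high, which counts as a hit. The product side lies at a -35.2 kcal/mol reaction energy in electronic energy between the separate, relaxed molecules of the two sides at B3LYP-D3(BJ)/def2-TZVP//B3LYP-D3(BJ)/def2-SVP in the gas phase.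

What remains is the place of the saddle point along the way from reactants to product. In bond orders, C8-C3 has covered 40% of the way to its product bond order at the transition state, and C9-C2 has covered 28% of the way to its product bond order. Over both contacts, on average the two forming bonds stand at 34% of their change in bond order. The calculation also assigns a synchronicity of 0.82 at the transition state. On the position, the blind forecast that the transition state would be central does not hold: the transition state is early. On the same geometries the more reliable ωB97M-V/def2-TZVP gives this step a barrier of 13.4 kcal/mol and a reaction energy of -45.6 kcal/mol.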